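All the forecaster had to go on were the two drawn molecules, the bonds that change, the method and the question asked. No energy, no optimised geometry and no bond order from the calculation was available to it. The reaction is `Br/[CH:6]=[CH:4]/[CH:7]=[CH2:3].O=C1C=C(F)C(=O)[CH:5]=[CH:9]1>>O=C1C=C(F)C(=O)[C@@H:5]2[CH2:3][CH:7]=[CH:4][C@@H:6](Br)[C@H:9]12`. To name the players, partner A is `[CH2:3]=[CH:7]/[CH:4]=[CH:6]/Br`, which bears C3, C4, C6 and C7, and partner B is `O=C1[CH:9]=[CH:5]C(=O)C(F)=C1`, which bears C5 and C9. Partner A is an open chain of four carbons with bromine on C6 and a plain methylene end at C3. Partner B is a six-membered ring with two carbonyl groups, with fluorine on one ring double bond and only hydrogens on the other, C5-C9. As drawn, C3-C5 forms and C6-C9 forms, and a new six-membered ring is fused onto the old one.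

From these structures the forecaster reasoned that partner B, with a carbonyl group next to each reacting carbon and a fluorine across the ring, should take up electrons readily. It thought that partner A would be the one to supply them, so that the electronic cost of bringing the two in should be small. The forecaster argued that tying two free molecules into one would add heavily to the free energy, and its guessed barrier was built on that. On the two new bonds, the forecaster expected an uneven pair. It reasoned that the bromine on C6 would get in the way of the approach to C9, and that the halogen would push electron density toward C3. The forecaster therefore expected C3-C5 to be the shorter contact and C6-C9 to be the longer one. It also expected the ring closure to release a good deal of free energy. With both new bonds expected to be still long compared with finished single bonds, the forecaster judged that the transition state would lie on the reactant side.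

Now to the computed saddle point, where the reacting atoms form a ring of six atoms in the exo arrangement. The path runs in one stage. The optimised structure has C3-C5 measuring 2.16 Å at the transition state. The forecast of 2.15 Å for C3-C5 was 0.01 Å too short, which counts as a hit. At the bromine end, the same geometry shows C6-C9 measuring 2.34 Å. For that contact, the forecast of 2.40 Å for C6-C9 was 0.06 Å too long, which counts as a hit.

The next question is how high the saddle point stands. By way of convention, energies are given in free energy (harmonic, 1 M) at ωB97M-V/def2-TZVP//B3LYP-D3(BJ)/def2-SVP in the gas phase, unless something else is named, and a barrier is counted from the separated molecules. The calculation gives a barrier of 31.0 kcal/mol in free energy (harmonic, 1 M) above the separated molecules at ωB97M-V/def2-TZVP//B3LYP-D3(BJ)/def2-SVP in the gas phase. Set against that number, the blind forecast of 26.0 kcal/mol for the barrier in free energy (harmonic, 1 M) above the separated molecules at ωB97M-V/def2-TZVP//B3LYP-D3(BJ)/def2-SVP in the gas phase was 5.0 kcal/mol too low. For the whole step the result is a reaction energy in free energy (harmonic, 1 M) between the separate, relaxed molecules of the two sides at ωB97M-V/def2-TZVP//B3LYP-D3(BJ)/def2-SVP in the gas phase that comes to -29.4 kcal/mol.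

What remains is where on the way from reactants to product the saddle point sits. A word on definitions: charges are IAO charges and bond orders are Wiberg bond orders in the IAO basis, at B3LYP-D3(BJ)/def2-SVP. Bond by bond, C3-C5 has covered 39% of the way to its product bond order at the transition state, and C6-C9 has covered 32% of the way to its product bond order. The two forming bonds have made 36% of their change in bond order on average. The blind forecast that the transition state would be early holds: this is an early transition state.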